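Question: follow the ring closure of `C[C:4](=[C:2]=O)/[C:3](C)=[CH:9]/N` to `CC1=C(C)[C@H](N)C1=O` along its path, and say where the transition state lies, what the barrier is, and how the new bond looks there and at the end of the stretch in which the bonds change.

Answer. One bond has to be made: C9-C2 forms. Nothing has to be broken outright. With labels, the reactant is `C[C:4](=[C:2]=O)/[C:3](C)=[CH:9]/N` and the product is `C[C:4]1=[C:3](C)[C@H:9](N)[C:2]1=O`. In the reactant C2 is the middle carbon of the cumulated unit: it carries the oxygen by a double bond and is joined to C4 by a second double bond. C4 bears a methyl group and is singly bonded to C3. C3 bears the other methyl group and is doubly bonded to C9, and C9 carries one hydrogen and the amino group. The chain runs C2, C4, C3, C9, and its two ends are the atoms that have to meet. When they do, a ring of four atoms closes, made of exactly these four carbons.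

The other three bonds of the chain change their order in the drawn structures. C4-C2 drops to a single bond. C4-C3 rises to a double bond. C3-C9 drops to a single bond. The carbonyl oxygen stays on C2, and the amino group stays on C9, which becomes a stereocentre in the product. The reacting atoms at the transition state form the same ring of four atoms.

Three things are open. Does the path run through an intermediate? Where on the path does the transition state lie? How long is C9-C2 at the top, and how long at the end of the stretch?

For the conventions, charges are IAO charges and bond orders are Wiberg bond orders in the IAO basis. Further, the level is B3LYP-D3(BJ)/def2-SVP in the gas phase and the energies are given in electronic energy, unless something else is named; a barrier is counted from the minimum at the reactant end of the path.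

On the shape of the path, the calculation finds that the path runs in one stage.

Now to the top of the path, where the thing to look at is the distance between the two chain ends. According to the calculation, the transition state lies at 47% of the stretch of the path in which the bonds change. At that place, 47% into the stretch of the path in which the bonds change, the electronic energy at B3LYP-D3(BJ)/def2-SVP in the gas phase stands at 22.6 kcal/mol above the minimum at the reactant end of the path; C9-C2 is 2.08 Å long (bond order 0.42). On the position of the saddle point, judged by how far the bond changes have come, the transition state is central. On the new bond itself, C9-C2 is half changed at 50% of the stretch of the path in which the bonds change.

For the height of the climb the calculation gives a barrier of 22.6 kcal/mol in electronic energy above the minimum at the reactant end of the path at B3LYP-D3(BJ)/def2-SVP in the gas phase. On the same geometries the second level gives a barrier of 23.9 kcal/mol in electronic energy above the minimum at the reactant end of the path at ωB97M-V/def2-TZVP//B3LYP-D3(BJ)/def2-SVP in the gas phase.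

What remains is the far end of the stretch. There the thing to look at is again the bond between the former chain ends, along with the energy of the path. The calculation finds that 100% into the stretch of the path in which the bonds change, the electronic energy at B3LYP-D3(BJ)/def2-SVP in the gas phase stands at 8.1 kcal/mol above the minimum at the reactant end of the path; C9-C2 is 1.63 Å long (bond order 0.85).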